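How high is the barrier of the step `O=[N+]([O-])c1cccc(-[c:6]2[n:11][n:4][cH:9][n:7][n:5]2)c1.C[C:3]#[CH:1]>>C[C:3]1=[CH:1][C@:6]2(c3cccc([N+](=O)[O-])c3)[N:11]=[N:4][C@H:9]1[N:7]=[N:5]2` at each level of theory, when one set of optimised structures serves for all the levels?

Two bonds have to be made: C6-C1, from the ring carbon that carries the nitrophenyl group to the terminal alkyne carbon, and C9-C3, from the ring carbon that carries hydrogen to the alkyne carbon that bears the methyl group. None of the bonds breaks as drawn; the bonds of the ring change their order. Read from the labels, the ring of `O=[N+]([O-])c1cccc(-[c:6]2[n:11][n:4][cH:9][n:7][n:5]2)c1` has C6 bonded to N5 and N11, and C9 bonded to N7 and N4, with N5-N7 and N11-N4 closing the six-membered ring. C6 and C9 stand opposite each other, so the two new bonds bridge that ring. C6-N5, C6-N11, N7-C9 and N4-C9 each drop to a single bond. N5-N7 and N11-N4 each rise to a double bond. C1-C3, a triple bond in `C#CC`, stands as a double bond in `CC1=C[C@]2(c3cccc([N+](=O)[O-])c3)N=N[C@H]1N=N2`.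

As drawn, from left to right, this step is a Diels-Alder reaction of an azine with an alkyne.

The saddle point and the minima on both sides were optimised at B3LYP-D3(BJ)/def2-SVP, and every other level is a single point on those structures. What barrier and what reaction energy does the optimisation level give, and how far do the other levels differ from its barrier?

Throughout, the setting, unless another is named: electronic energy, B3LYP-D3(BJ)/def2-SVP, the gas phase, with a barrier measured from the separated molecules. The optimised structures give a barrier of 14.1 kcal/mol in electronic energy above the separated molecules at B3LYP-D3(BJ)/def2-SVP in the gas phase. The step as a whole comes with a reaction energy of -35.6 kcal/mol in electronic energy between the separate, relaxed molecules of the two sides at B3LYP-D3(BJ)/def2-SVP in the gas phase.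

The first single point brings a barrier of 22.6 kcal/mol in electronic energy above the separated molecules at B3LYP/def2-SVP//B3LYP-D3(BJ)/def2-SVP in the gas phase. It also returns a reaction energy of -27.4 kcal/mol in electronic energy between the separate, relaxed molecules of the two sides at B3LYP/def2-SVP//B3LYP-D3(BJ)/def2-SVP in the gas phase. From B3LYP-D3(BJ)/def2-SVP to B3LYP/def2-SVP//B3LYP-D3(BJ)/def2-SVP the barrier, counted from the separated molecules, rises by 8.5 kcal/mol; both barriers are in electronic energy in the gas phase.

Another functional on the same basis set brings a barrier of 10.6 kcal/mol in electronic energy above the separated molecules at PBE0-D3(BJ)/def2-SVP//B3LYP-D3(BJ)/def2-SVP in the gas phase. It also returns a reaction energy of -44.8 kcal/mol in electronic energy between the separate, relaxed molecules of the two sides at PBE0-D3(BJ)/def2-SVP//B3LYP-D3(BJ)/def2-SVP in the gas phase. From B3LYP-D3(BJ)/def2-SVP to PBE0-D3(BJ)/def2-SVP//B3LYP-D3(BJ)/def2-SVP the barrier, counted from the separated molecules, falls by 3.5 kcal/mol; both barriers are in electronic energy in the gas phase.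

A third functional on that basis set yields a barrier of 17.3 kcal/mol in electronic energy above the separated molecules at ωB97X-D/def2-SVP//B3LYP-D3(BJ)/def2-SVP in the gas phase. Its companion figure for the step is a reaction energy of -38.4 kcal/mol in electronic energy between the separate, relaxed molecules of the two sides at ωB97X-D/def2-SVP//B3LYP-D3(BJ)/def2-SVP in the gas phase. From B3LYP-D3(BJ)/def2-SVP to ωB97X-D/def2-SVP//B3LYP-D3(BJ)/def2-SVP the barrier, counted from the separated molecules, rises by 3.2 kcal/mol; both barriers are in electronic energy in the gas phase.

Two levels remain, one functional with two basis sets. The first of them gives a barrier of 14.3 kcal/mol in electronic energy above the separated molecules at M06-2X/6-31G(d)//B3LYP-D3(BJ)/def2-SVP in the gas phase. Beside it stands a reaction energy of -39.2 kcal/mol in electronic energy between the separate, relaxed molecules of the two sides at M06-2X/6-31G(d)//B3LYP-D3(BJ)/def2-SVP in the gas phase. From B3LYP-D3(BJ)/def2-SVP to M06-2X/6-31G(d)//B3LYP-D3(BJ)/def2-SVP the barrier, counted from the separated molecules, moves by 0.2 kcal/mol: the two values count as about the same; both barriers are in electronic energy in the gas phase.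

The second of them gives a barrier of 15.4 kcal/mol in electronic energy above the separated molecules at M06-2X/6-311+G(d,p)//B3LYP-D3(BJ)/def2-SVP in the gas phase. Beside it stands a reaction energy of -36.1 kcal/mol in electronic energy between the separate, relaxed molecules of the two sides at M06-2X/6-311+G(d,p)//B3LYP-D3(BJ)/def2-SVP in the gas phase. From B3LYP-D3(BJ)/def2-SVP to M06-2X/6-311+G(d,p)//B3LYP-D3(BJ)/def2-SVP the barrier, counted from the separated molecules, rises by 1.3 kcal/mol; both barriers are in electronic energy in the gas phase.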